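`Fc1cccc([N:1]=[N+:4]=[N-:2])c1.NC(=O)[CH:5]=[CH2:6]`

Student: When this azide adds to the alkene of acrylamide, what happens to the bonds along the way, and how high is the climb?

Let us begin with the bonds themselves. N1-C6 forms and N2-C5 forms; those are the two new links between the partners. The azide is `Fc1cccc([N:1]=[N+:4]=[N-:2])c1`. In it, N1 is the nitrogen attached to the fluorinated phenyl ring, N4 is the central nitrogen with the formal positive charge, and N2 is the terminal nitrogen with the formal negative charge. The alkene is `NC(=O)[CH:5]=[CH2:6]`. Here C5 carries the amide group and C6 is the methylene end. The product is `NC(=O)[C@@H:5]1[N:2]=[N:4][N:1](c2cccc(F)c2)[CH2:6]1`. Read it slowly: N1 is now attached to C6, N2 is attached to C5, and a ring closes, made of N1, N4, N2, C5 and C6.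

The drawing also tells us what the old bonds give up. C6-C5 drops to a single bond. N1-N4 drops to a single bond as well. Nothing is cut: every atom of both partners ends up in the product, and C5 becomes a stereocentre bearing the amide group.

At the saddle point the reacting atoms form a ring of five atoms, and the amide carbonyl group is s-cis to the reacting double bond beside it.

That leaves several things open which no drawing settles. How many stages does the path have? Where on the path does the top of the hill lie? Which of the two new bonds has come further there? How high is the top? We take them in turn, walking from the reactant end to the product end.

Two conventions are needed for the walk. For the energies, energies are given in electronic energy at B3LYP-D3(BJ)/def2-SVP in the gas phase, unless something else is named, and a barrier is counted from the complex of the two partners. For the bonds, the bond orders are of Wiberg's kind, in the IAO basis.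

On the number of stages, the path has a single stage.

Now look at a point on the reactant side and ask how far apart the two nitrogen ends and the two alkene carbons still stand. In the calculation, 26% into the stretch of the path in which the bonds change, the electronic energy at B3LYP-D3(BJ)/def2-SVP in the gas phase stands at 15.6 kcal/mol above the complex of the two partners; N1-C6 is 2.28 Å long (bond order 0.17), N2-C5 is 2.44 Å long (0.14).

The next thing to look for is the summit. According to the computed path, the transition state lies at 45% of the stretch of the path in which the bonds change. Measured on the bonds, judged by how far the bond changes have come, the transition state is early. As for the two new links, N1-C6 and N2-C5 are about equally far along at the transition state.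

How high is that summit? The optimised saddle point corresponds to a barrier of 18.3 kcal/mol in electronic energy above the complex of the two partners at B3LYP-D3(BJ)/def2-SVP in the gas phase. A single-point energy on the same geometries yields a barrier of 22.0 kcal/mol in electronic energy above the complex of the two partners at ωB97M-V/def2-TZVP//B3LYP-D3(BJ)/def2-SVP in the gas phase.

Beyond the summit, keep your eye on the same two distances and on the energy, and go to the product end, where the ring of the product is there to be inspected. At that end, 98% into the stretch of the path in which the bonds change, the electronic energy at B3LYP-D3(BJ)/def2-SVP in the gas phase stands at 13.7 kcal/mol below the complex of the two partners; N1-C6 is 1.54 Å long (bond order 0.92), N2-C5 is 1.60 Å long (0.91).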